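At the reactant end of the path every bond still stands as drawn in the two starting molecules, `CC(C)/[CH:9]=[S+:3]/[O-:6]` and `CCOC(=O)[C:7]#[CH:2]`. The step as a whole reads `CC(C)/[CH:9]=[S+:3]/[O-:6].CCOC(=O)[C:7]#[CH:2]>>CCOC(=O)[C:7]1=[CH:2][C@@H:9](C(C)C)[S:3][O:6]1`. The step drawn here, read from left to right, is a 1,3-dipolar cycloaddition of a sulfine (a thiocarbonyl oxide) to an alkyne.

Take the sulfine. Its three reacting atoms run in a chain: C9, S3, O6. C9 is joined to S3 by a double bond, S3 carries a formal plus charge, and O6, bonded to S3 alone, carries a formal minus charge. C9 holds one hydrogen and an isopropyl group, and the branching carbon of that group is bonded directly to this reacting atom. S3 and O6 bear no other group.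

Now the alkyne. C7 and C2 share the triple bond. C2 is the end of the chain and holds one hydrogen. C7 holds the ester group through its carbonyl carbon, and an ethyl group stands on the ester oxygen. One partner therefore brings an isopropyl group on a reacting carbon, and the other brings an ester group on a reacting carbon.

Two bonds form in this step. C9-C2 joins the isopropyl-bearing carbon of the sulfine to the hydrogen-bearing carbon of the alkyne. O6-C7 joins the sulfine oxygen to the ester-bearing carbon of the alkyne. In the same step C9-S3 drops to a single bond, and C2-C7 goes from the triple bond as drawn to a double bond. S3 and O6 are joined by a single bond in both drawings.

The product is `CCOC(=O)[C:7]1=[CH:2][C@@H:9](C(C)C)[S:3][O:6]1`, a ring of five atoms: C7, C2, C9, S3 and O6. It has no formal charges. C7 bears the ester group and O6, and it is double-bonded to C2, which holds its hydrogen. C9 is now a stereocentre as drawn, bearing hydrogen, the isopropyl group, C2 and S3. S3 is bonded to C9 and O6 and to nothing else.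

At the saddle point the reacting atoms C9, C2, C7, O6 and S3 form a ring of five atoms.

How far a bond has come means the share that it has made of its change in Wiberg bond order between the path's two ends; energies are electronic, at B3LYP-D3(BJ)/def2-SVP, in the gas phase, counted from the complex of the two partners. The barrier comes to 16.3 kcal/mol, the reaction energy to -60.9 kcal/mol. At the saddle point C9-C2 measures 2.06 Å (bond order 0.43) and O6-C7 measures 2.38 Å (bond order 0.21). On the mean the two forming bonds have come 31% of their way at the saddle point; the 405 steps of its class computed alike show a median of 30%, eight of ten between 28% and 31%: this step lies at the upper edge of that span, within a point of its end. Cut in two at their median reaction energy, -57.5 kcal/mol, these steps stand so: the more downhill half has its saddle points at a median of 29%, the other half at 30%: within a point of each other: in this class the two halves do not part; this step is of the more downhill half. Three classes computed alike, in the order of their median reaction energies, each with that median and with the median of how far the bonds have come at its saddle points: this step's own class, 405 steps: -57.5 kcal/mol, 30%; 165 steps of the kind a hetero-Diels-Alder reaction of a heterodiene with an alkene: -29.0 kcal/mol, 35%; 34 steps of the kind a Nazarov cyclisation: -2.8 kcal/mol, 45%. On a next step of this step's class allow for 2 points to either side of the class's median: eight of ten or more of its steps lie within that. The def2-SVP basis is too small for the bonds of oxidised sulfur. On the same geometries the more reliable ωB97M-V/def2-TZVP gives this step a barrier of 23.4 kcal/mol and a reaction energy of -52.5 kcal/mol. At ωB97M-V/def2-TZVP the median reaction energy for this step's class would be about -50 kcal/mol in place of -57.5 kcal/mol.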